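We begin with the groups on the reacting atoms in `C[c:9]1oc(=O)[cH:5][cH:3][cH:1]1.CO[C:7]#[CH:8]>>CO[C:7]1=[CH:8][C@:9]2(C)OC(=O)[C@H:5]1[CH:3]=[CH:1]2`. C9 carries the methyl group and the ring oxygen, and its neighbour C1 carries a hydrogen. C5 stands next to the ring carbonyl carbon. On the other molecule, C7 carries the methoxy group and C8 a hydrogen. As drawn, from left to right, this step is a Diels-Alder reaction of a 2-pyrone with an alkyne. Two bonds form, C5-C7 and C9-C8, so the methoxy-bearing carbon ends up on the carbon beside the carbonyl, and the terminal carbon ends up on the methyl-bearing one. In the ring of the product, C3-C1 rises to a double bond, C5-C3 drops to a single bond, C1-C9 drops to a single bond and C7-C8 drops from a triple to a double bond.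

The saddle point and the minima on both sides are optimised at B3LYP-D3(BJ)/def2-SVP, and every other level here is a single point on those structures. How high is the barrier at each level? How far does each number lie from the one at the geometry's own level? And what does the reaction energy come to at each?

For the numbers, what follows is electronic energy at B3LYP-D3(BJ)/def2-SVP in the gas phase wherever nothing else is named, with each barrier counted from the separated molecules. The calculation gives a 19.2 kcal/mol barrier in electronic energy above the separated molecules at B3LYP-D3(BJ)/def2-SVP in the gas phase. For the whole step we write down a reaction energy in electronic energy between the separate, relaxed molecules of the two sides at B3LYP-D3(BJ)/def2-SVP in the gas phase that comes to -45.2 kcal/mol.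

Now the single points, and the first of them brings a 26.9 kcal/mol barrier in electronic energy above the separated molecules at B3LYP/6-31G(d)//B3LYP-D3(BJ)/def2-SVP in the gas phase. Beside it on the board goes a reaction energy in electronic energy between the separate, relaxed molecules of the two sides at B3LYP/6-31G(d)//B3LYP-D3(BJ)/def2-SVP in the gas phase that comes to -38.1 kcal/mol. Going from B3LYP-D3(BJ)/def2-SVP to B3LYP/6-31G(d)//B3LYP-D3(BJ)/def2-SVP, in electronic energy in the gas phase, raises the barrier, counted from the separated molecules, by 7.7 kcal/mol.

Next come the two levels that share one functional and differ in basis set. The first of this pair brings a 21.5 kcal/mol barrier in electronic energy above the separated molecules at M06-2X/6-311+G(d,p)//B3LYP-D3(BJ)/def2-SVP in the gas phase. Beside it we write a reaction energy in electronic energy between the separate, relaxed molecules of the two sides at M06-2X/6-311+G(d,p)//B3LYP-D3(BJ)/def2-SVP in the gas phase that comes to -45.7 kcal/mol. Going from B3LYP-D3(BJ)/def2-SVP to M06-2X/6-311+G(d,p)//B3LYP-D3(BJ)/def2-SVP, in electronic energy in the gas phase, raises the barrier, counted from the separated molecules, by 2.3 kcal/mol. Its partner brings a 23.3 kcal/mol barrier in electronic energy above the separated molecules at M06-2X/def2-TZVP//B3LYP-D3(BJ)/def2-SVP in the gas phase. Beside that stands a reaction energy in electronic energy between the separate, relaxed molecules of the two sides at M06-2X/def2-TZVP//B3LYP-D3(BJ)/def2-SVP in the gas phase that comes to -43.1 kcal/mol. Going from B3LYP-D3(BJ)/def2-SVP to M06-2X/def2-TZVP//B3LYP-D3(BJ)/def2-SVP, in electronic energy in the gas phase, raises the barrier, counted from the separated molecules, by 4.1 kcal/mol.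

One level remains on our list. There we find a 22.7 kcal/mol barrier in electronic energy above the separated molecules at ωB97M-V/def2-TZVP//B3LYP-D3(BJ)/def2-SVP in the gas phase. The whole step comes with a reaction energy in electronic energy between the separate, relaxed molecules of the two sides at ωB97M-V/def2-TZVP//B3LYP-D3(BJ)/def2-SVP in the gas phase that comes to -48.5 kcal/mol. Going from B3LYP-D3(BJ)/def2-SVP to ωB97M-V/def2-TZVP//B3LYP-D3(BJ)/def2-SVP, in electronic energy in the gas phase, raises the barrier, counted from the separated molecules, by 3.5 kcal/mol.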